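Begin at the reactant end of the path and check the drawing atom by atom: `C[BH-:1](C)[O+:4]=[CH:9]C1CC1>>C[B:1](C)[O:4][CH2:9]C1CC1`. As drawn, from left to right, this step is a hydride shift from boron to carbon in the Lewis adduct of a borane and a carbonyl compound. Count the neighbours of B1 on the left: two methyl groups, H1 and O4, four in all, and B1 bears a formal negative charge. O4 has two neighbours, B1 and C9, with a double bond to C9, and it bears a formal positive charge. C9 holds one hydrogen of its own and the cyclopropyl group. That group is a ring of three carbons, and the drawing leaves it untouched. Now the right side: B1 has three neighbours, two methyl groups and O4. C9 carries the former H1 beside its own hydrogen, and neither formal charge remains. O4 stays joined to B1 and to C9 on both sides of the arrow, so the heavy atoms keep every connection. H1 is the one atom that changes its partner. What must change can be read from the two sides: H1-C9 forms and B1-H1 breaks, and C9-O4 drops to a single bond. A drawing carries bonds and charges; energies and distances have to come from the calculation. Its terms come now: barriers are counted from the minimum at the reactant end of the path; unless something else is named they are given in electronic energy, in the gas phase, at B3LYP-D3(BJ)/def2-SVP. On the bonds, charges are IAO charges and bond orders are Wiberg bond orders in the IAO basis. Along the path the bonds change in one stage.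

Where does the transition state lie? The transition state comes at 20% of the stretch of the path in which the bonds change. And H1, between B1 and C9: how do the two bonds stand at this point? At 20% of the stretch of the path in which the bonds change the electronic energy at B3LYP-D3(BJ)/def2-SVP in the gas phase is 13.6 kcal/mol above the minimum at the reactant end of the path, with H1-C9 at 1.93 Å (bond order 0.11), B1-H1 at 1.26 Å (0.78). How high is that barrier, then? The climb comes out as a barrier of 13.6 kcal/mol in electronic energy above the minimum at the reactant end of the path at B3LYP-D3(BJ)/def2-SVP in the gas phase. Beside it stands a barrier of 12.9 kcal/mol in electronic energy above the minimum at the reactant end of the path at ωB97M-V/def2-TZVP//B3LYP-D3(BJ)/def2-SVP in the gas phase. How far have the two drawn bonds moved by the transition state, on the measure of bond order? The two forming and breaking bonds have made 14% of their change in bond order at the transition state, on average: by that measure (under 40% early, over 60% late) it is early; where it lies on the way, in per cent of the stretch, is another measure.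

How does H1 stand between B1 and C9 on the far side of the barrier? At 53% of the stretch of the path in which the bonds change the electronic energy at B3LYP-D3(BJ)/def2-SVP in the gas phase is 4.0 kcal/mol above the minimum at the reactant end of the path, with H1-C9 at 1.34 Å (bond order 0.53), B1-H1 at 1.44 Å (0.35). Careful: the point at 53% of that stretch is not the path's end: its energy stands 44.1 kcal/mol above the minimum at the product end of the path. The calculation gives a reaction energy in electronic energy between the minima at the two ends of the path at B3LYP-D3(BJ)/def2-SVP in the gas phase that comes to -40.1 kcal/mol.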